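How far along its path does the saddle point of this step lie, and does this step go with its class?

Let us begin with the drawing and read what sits at the reacting atoms: `C/C(CC#N)=[C:2]1/[CH2:3][C:8](=O)[O:7]1>>CC(CC#N)=[C:2]=[CH2:3].O=[C:8]=[O:7]`.

The step drawn here, read from left to right, is a loss of carbon dioxide from a 4-alkylidene beta-lactone to an allene.

Now take the reactant atom by atom. It holds a four-membered ring, made of three carbons and one oxygen. C2 carries no hydrogen. Its three neighbours are C3, O7 and an unlabelled carbon outside the ring, and the bond to that outside carbon is drawn double. The outside carbon bears a methyl group and a cyanomethyl group, and in that second group a methylene stands between the outside carbon and the cyano group. C3 is a methylene with two hydrogens, lying between C2 and C8, and it bears no other group. C8 is the carbonyl carbon of the lactone: it holds a doubly bonded oxygen, and its other two neighbours are C3 and O7. O7 is the ring oxygen, joined to C2 and to C8 by single bonds.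

Next come the changes. Two bonds break, C3-C8 and O7-C2. They share no atom, so the ring comes apart into two separate fragments. The drawing shows no new link between atoms that were apart. The other two ring bonds stay in place and change their drawn order: C3-C2 rises to a double bond, and C8-O7 rises to a double bond.

One fragment holds C3, C2 and the outside carbon with its groups. It is the allene `[CH2:3]=[C:2]=C(C)CC#N`, in which C2 is the central carbon, double-bonded to C3 at the methylene end and to the outside carbon. The other fragment holds C8, O7 and the carbonyl oxygen. It is carbon dioxide, `O=[C:8]=[O:7]`, with C8 double-bonded to both oxygens. The double bond from C2 to the outside carbon is drawn in the reactant and in the allene alike. The methyl group, the cyanomethyl group and the two hydrogens on C3 keep their connections from one end of the step to the other.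

Counted from the minimum at the reactant end of the path, the energies are electronic, at B3LYP-D3(BJ)/def2-SVP in the gas phase; how far a bond has come is measured by the share made of its change in Wiberg bond order from end to end of the path.

The step has a barrier of 49.0 kcal/mol and a reaction energy of -1.6 kcal/mol.

At the saddle point C3-C8 measures 1.80 Å (bond order 0.53) and O7-C2 measures 2.15 Å (bond order 0.20).

There the two breaking bonds have come 62% of their way on the mean; in its class, 60 steps computed alike, the median is 61% and eight of ten lie between 60% and 63%: this step lies at the upper edge of that span, within a point of its end.

Halved at the median of their reaction energies, -3.3 kcal/mol, these steps show a median of 62% at the saddle points of the more downhill half and of 61% in the other half: within a point of each other: in this class the two halves do not part; this step is of the less downhill half.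

Three classes, computed alike and ordered by their median reaction energies, each with that median and, behind it, the median of how far the bonds have come at its saddle points: 258 steps of the kind a 1,3-dipolar cycloaddition of a nitrone to an alkyne: -43.2 kcal/mol, 31%; 507 steps of the kind a 1,3-dipolar cycloaddition of an azide to an alkene: -20.3 kcal/mol, 35%; this step's own class, 60 steps: -3.3 kcal/mol, 61%.

Over the steps of this step's class the bond in C3-C8's place is the further along at the saddle point in 0 of every 100, the one in O7-C2's place in 97; in 3 the two are level or no call can be made; in this step O7-C2 is the further along.

Within 2 points of the median of this step's class: there lie eight of ten or more of its steps, and so much a next step of the class has to allow for.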